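Bonds to make and break, by atom label, all read off this drawing: `CCOC(=O)[c:8]1[n:6][n:1][cH:7][n:2][n:4]1.[CH:11]#[CH:9]>>CCOC(=O)[C@@:8]12[N:6]=[N:1][C@@H:7]([N:2]=[N:4]1)[CH:9]=[CH:11]2`. The step drawn here, read from left to right, is a Diels-Alder reaction of an azine with an alkyne. Left side, two molecules. The azine is a tetrazine, a six-membered ring of four nitrogens and two carbons, drawn with no fixed double bonds. The alkyne is acetylene, two carbons joined by a triple bond. Of the reacting atoms, C8 carries the ethyl ester group, and C7, C9 and C11 carry one hydrogen each. Two bonds form: C8-C11 joins the ester-bearing ring carbon to one alkyne carbon, and C7-C9 joins the other ring carbon to the second alkyne carbon. No bond breaks in the drawing. Each of C8-N4, C8-N6, N2-C7 and N1-C7 drops to a single bond. Each of N4-N2 and N6-N1 rises to a double bond. C11-C9, the triple bond of acetylene, is a double bond on the right. Right side, one molecule, a bridged bicycle: C8 and C7 are its bridgeheads, and the three bridges between them are N6-N1, N4-N2 and C11-C9, two atoms each. A reaction energy here is the product side's energy less the reactant side's, taken between the separate, relaxed molecules of the two sides; in this class two molecules become one; geometries, harmonic frequencies and energies are all computed at B3LYP-D3(BJ)/def2-SVP in the gas phase. In electronic energy the reaction energy is -46.5 kcal/mol, with zero-point energy -42.7 kcal/mol: this step's correction comes to +3.8 kcal/mol. The correction is a change in zero-point energy, the energy that every vibration keeps even at absolute zero: two molecules end as one, so free motion has turned into further vibrations, and the product side holds more zero-point energy. For the 30,156 computed steps of whatever class in which two molecules become one, the largest with 28 non-hydrogen atoms, the median correction is +4.5 kcal/mol, four in five from +3.4 kcal/mol to +5.6 kcal/mol; where no class is known, the rule by the count of molecules serves: add 4.5 kcal/mol to the electronic reaction energy and keep a margin of 1.1 kcal/mol. That margin comes from the classes counted, most of them cycloadditions, and holds less often outside them. +3.5 kcal/mol is the median correction of 182 counted steps of this one class; four in five of them lie from +3.0 kcal/mol to +3.9 kcal/mol; the step told here stands inside that range. Knowing the class sharpens the estimate: add 3.5 kcal/mol to the electronic reaction energy of a further step to reach the one with zero-point energy, margin 0.5 kcal/mol (how far that range reaches from its median: at least four in five of the counted steps stay within that margin); it is the correction's spread that the margin measures: how accurate the reaction energy is at this level is another matter. On this step the rule by the count of molecules gives -42.0 kcal/mol against -42.7 kcal/mol computed: 0.7 kcal/mol apart, inside the count's margin of 1.1 kcal/mol. The class's rule yields -46.5 kcal/mol plus 3.5 kcal/mol, that is -43.0 kcal/mol, and leaves 0.3 kcal/mol to the computed -42.7 kcal/mol: inside the class's margin of 0.5 kcal/mol; of the two the class's rule lands nearer.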